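Notes to self, starting with the groups at the reacting atoms, straight from the drawing of `C[Si:4](C)(C)[CH2:1][C:8](c1ccoc1)=[O:6]>>C[Si:4](C)(C)[O:6][C:8](c1ccoc1)=[CH2:1]`. Si4 carries three methyl groups, and all three stay on it from left to right. Its fourth bond in the reactant `C[Si:4](C)(C)[CH2:1][C:8](=[O:6])c1ccoc1` goes to C1, a methylene carbon with two hydrogens. C1 is bonded to C8, the carbonyl carbon, and C8 holds O6 by a double bond. The third substituent on C8 is a furan ring, attached through a ring carbon with one further carbon between it and the ring oxygen. The furan ring has five ring atoms, four carbons and one oxygen, and each ring carbon apart from the point of attachment bears a hydrogen. The step drawn here, read from left to right, is a 1,3-shift of a silyl group from carbon to oxygen.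

Now the account of the atoms, keeping the two oxygens apart: O6 is the carbonyl oxygen, and the ring oxygen carries no label. The reactant is a ketone with a trimethylsilyl group on the carbon next to the carbonyl. The product `[CH2:1]=[C:8]([O:6][Si:4](C)(C)C)c1ccoc1` is a silyl enol ether. In it, Si4 still has its three methyl groups and is bonded to O6, O6 is bonded to C8, and C8 carries the furan ring and a double bond to C1. C1 is now a terminal methylene with the same two hydrogens.

Four bonds are involved, and their atoms lie along one chain in the reactant: silicon at one end, oxygen at the other, the two carbons between them. Si4-O6 forms. Si4-C1 breaks. C1-C8 rises to a double bond. C8-O6 drops to a single bond. The bonds of the furan ring stay out of this list, and so do the bonds from silicon to the methyl groups. The link from C8 to the ring is also absent from the list, so the ring stays attached to the same carbon on both sides. Left and right hold the same atoms: the two species are isomers, both neutral as drawn.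

At B3LYP-D3(BJ)/def2-SVP in the gas phase: electronic energies, counted from the minimum at the reactant end of the path; a bond's progress is the share made of its change in Wiberg bond order between the path's two ends. 33.6 kcal/mol is the barrier, -6.7 kcal/mol the reaction energy. At the saddle point Si4-O6 measures 1.98 Å (bond order 0.41) and Si4-C1 measures 2.29 Å (bond order 0.37). On the mean the two forming and breaking bonds have come 54% of their way at the saddle point; the 136 steps of its class computed alike show a median of 54%, eight of ten between 52% and 55%: this step lies at that median. Of these steps the half with a reaction energy of -7.9 kcal/mol or under has its saddle points at a median of 53%, the other half at 54%: within a point of each other: in this class the two halves do not part; this step is of the less downhill half. Its class beside two others computed alike, in the order of their median reaction energies; each gives that median and the median of how far the bonds have come at the saddle points: a Curtius rearrangement, 222 steps: -47.6 kcal/mol, 34%; a [2+2] cycloaddition of a ketene with an alkene to a cyclobutanone, 53 steps: -28.4 kcal/mol, 41%; this step's class, 136 steps: -7.9 kcal/mol, 54%. Within 2 points of the median of this step's class: there lie eight of ten or more of its steps, and so much a next step of the class has to allow for. At the more reliable ωB97M-V/def2-TZVP the median reaction energy for the Curtius rearrangement would be about -56 kcal/mol in place of -47.6 kcal/mol.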